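In `C1CO[B:1]([CH2:4][CH:3]=[CH2:9])O1.[CH2:8]=[O:6]>>C1CO[B:1]([O:6][CH2:8][CH2:9][CH:3]=[CH2:4])O1` the bonds to be made are C9-C8 and B1-O6, and the bond to be broken is C4-B1. The step drawn here, read from left to right, is an allylboration of an aldehyde. The boron partner, `[CH2:9]=[CH:3][CH2:4][B:1]1OCCO1`, holds B1 in a five-membered ring closed by two oxygen atoms and an ethylene bridge, and its remaining substituent is an allyl group attached through the methylene carbon C4. C3 is the methine carbon of that group, and C9 is its terminal methylene, doubly bonded to C3. The aldehyde is formaldehyde, `[CH2:8]=[O:6]`, with two hydrogens on C8 and O6 as its carbonyl oxygen. In the same step, C9-C3 drops to a single bond, C3-C4 rises to a double bond and O6-C8 drops to a single bond. At the saddle point the reacting atoms form a ring of six atoms, in a boat. In the product, `[CH2:4]=[CH:3][CH2:9][CH2:8][O:6][B:1]1OCCO1`, B1 bears O6 in place of C4, C8 and C9 are linked methylene carbons, and C4 is the terminal methylene of the new alkene. Counted from the separated molecules: electronic energies, gas phase, geometries from B3LYP-D3(BJ)/def2-SVP throughout. -6.6 kcal/mol: by so much this step's barrier moves from B3LYP/def2-SVP, 10.3 kcal/mol, to B3LYP-D3(BJ)/def2-SVP, 3.7 kcal/mol. In its class, 56 steps computed alike, the same change comes to -9.2 kcal/mol in the median and to between -10.1 kcal/mol and -7.9 kcal/mol in eight of ten: this step lies over the upper end of that span. To estimate the barrier at B3LYP-D3(BJ)/def2-SVP of a next step computed alike, take its barrier at B3LYP/def2-SVP, add the median of the class and keep 1.3 kcal/mol as allowance; eight of ten or more of the counted steps lay inside. If nothing is added, this step's barrier at B3LYP/def2-SVP is 6.6 kcal/mol off the one at B3LYP-D3(BJ)/def2-SVP; once the median is added the distance is 2.6 kcal/mol (the sum: 1.1 kcal/mol): outside the allowance. This step belongs to the 56 steps counted.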